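`n1c(-c2[c:6](C)[c:1](-[c:2]3[cH:8]cc(Cl)cc3)[n:3](-[c:7]3[c:9]([Cl:4])cc(c[cH:11]3)Cl)[n:5]2)oc(-c2cccs2)n1`

The groups that flank the moving bond sit on two aromatic rings, a pyrazole joined through N3 to a dichlorophenyl ring at C7, as drawn here: `n1c(-c2[c:6](C)[c:1](-[c:2]3[cH:8]cc(Cl)cc3)[n:3](-[c:7]3[c:9]([Cl:4])cc(c[cH:11]3)Cl)[n:5]2)oc(-c2cccs2)n1` Next to the axis, N5 is bare, C1 bears an aryl ring, C11 bears a hydrogen and C9 bears a chlorine. The source of both geometries and energies is OrbMol v2, a neural network potential. The rest of the pyrazole lies on the far side from the bond in question: C6 carries a methyl group, and the carbon between C6 and N5 carries an oxadiazole ring that ends in a thiophene ring. The aryl ring on C1 is a chlorophenyl ring, with its chlorine opposite C2, and the ring on N3 has a second chlorine opposite C7. No bond forms or breaks: this is a turn around the bond between two aromatic rings, by way of the flat form. The drawing leaves several questions open. How far must the ring on N3 turn to reach the top? Which atoms meet on each edge as the two rings come into one plane? Do the bond and the angle at C7 give way? Does anything else move along with the ring on N3? What does the passage cost, and where does it end? The geometry answers first. At the top the twist about N3-C7 comes to 0°; it is about 70° at the outset and about 70° at the finish. In the flat form C1 lines up with C11, and N5 with C9. The torsion C1-N3-C7-C9 measures 180° at the top. Each edge then has its own contact. On the edge where C1 faces C11, the closest contact at the top is C2···H11 at 2.20 Å. On the edge where N5 faces C9, the closest contact at the top is N5···Cl4 at 2.81 Å. The frame around the axis also responds. The angle N3-C7-C9 reads 124° at the top, against 121° at the outset and 121° at the finish. N3-C7 comes to 1.43 Å at the top, against 1.42 Å at the outset and 1.42 Å at the finish. The potential imitates ωB97M-V/def2-TZVPD. The group joined through C1-C2 turns as well. Barriers start from the first minimum, as gas-phase electronic energy. The passage requires a climb of 11.2 kcal/mol to the saddle point. The path started from one initial conformer. The end lies at 0.1 kcal/mol against the start, which counts as level. Only this passage was computed, not the one that brings C1 past C9.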